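Two groups occupy the same position in the isocyanates `CC(N)[N:9]=[C:7]=O` and `O=[C:7]=[N:9]C(O)O`: N9 carries a 1-aminoethyl group in the one and a dihydroxymethyl group in the other. The carbon joined to N9 bears a methyl and an amino group in the one case and two hydroxyl groups in the other. The rest is common to both: C7 stands between N9 and the oxygen, and dihydrogen is the partner. In the addition C7-Ha and N9-Hb form, Hb-Ha breaks, and the reacting atoms make a ring of four atoms at the transition state. The varied group stands directly on a reacting atom.

The forecaster reasoned that the height of the barrier should depend mainly on how well N9 can reach for the proton-like Hb while C7 accepts the hydride-like Ha. The alkyl backbone of the 1-aminoethyl group should push density toward N9 and keep it basic. The two oxygens of the dihydroxymethyl group should pull density away from N9 and make the transfer to nitrogen harder. That pull might help the transfer to C7, but the forecaster judged the nitrogen side to be the more demanding half. The forecaster concluded that the 1-aminoethyl member would have the lower barrier, and it guessed a size for the gap.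

Barriers are counted from the complex of the two partners; unless something else is named they are given in electronic energy, in the gas phase, at ωB97M-V/def2-TZVP//B3LYP-D3(BJ)/def2-SVP. On the direction of the effect, the blind forecast that the 1-aminoethyl member would have the lower barrier holds: the barrier in electronic energy above the complex of the two partners at ωB97M-V/def2-TZVP//B3LYP-D3(BJ)/def2-SVP in the gas phase for the 1-aminoethyl member, 59.6 kcal/mol, is lower than that for the dihydroxymethyl member, 60.9 kcal/mol. The blind forecast of 3.0 kcal/mol for the gap by which the 1-aminoethyl member would lie below the other, both barriers taken in electronic energy above the complex of the two partners at ωB97M-V/def2-TZVP//B3LYP-D3(BJ)/def2-SVP in the gas phase, came out 1.7 kcal/mol too large, which counts as a hit. Across the pair, the barrier in electronic energy above the complex of the two partners at ωB97M-V/def2-TZVP//B3LYP-D3(BJ)/def2-SVP in the gas phase of the 1-aminoethyl member lies 1.3 kcal/mol below that of the dihydroxymethyl member.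

The bond to ask about at the transition state is N9-Hb, on the atom that carries the varied group. Bond orders are Wiberg bond orders in the IAO basis, at B3LYP-D3(BJ)/def2-SVP. At the transition state of the 1-aminoethyl member, Hb-Ha is further along than N9-Hb, and at the transition state of the dihydroxymethyl member, Hb-Ha is further along than N9-Hb. The other forming bond is C7-Ha, at the carbon of the isocyanate unit. At the transition state of the 1-aminoethyl member, C7-Ha is less advanced than Hb-Ha, and at the transition state of the dihydroxymethyl member, C7-Ha is less advanced than Hb-Ha. Between the two forming bonds of the 1-aminoethyl member, at the transition state of the 1-aminoethyl member, C7-Ha and N9-Hb are about equally far along. Bond by bond, the two members are about the same in the C7-Ha distance, the N9-Hb distance, the Hb-Ha distance, the share of its change in bond order that C7-Ha has made, the share of its change in bond order that N9-Hb has made and the share of its change in bond order that Hb-Ha has made, all at the transition state. Along the path, the transition state is central in both members.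

The step ends in `CC(N)NC=O` for the 1-aminoethyl member and in `O=CNC(O)O` for the dihydroxymethyl member. The reaction energy in electronic energy between the minima at the two ends of the path at ωB97M-V/def2-TZVP//B3LYP-D3(BJ)/def2-SVP in the gas phase for the dihydroxymethyl member, -27.9 kcal/mol, is lower than that for the 1-aminoethyl member, -26.6 kcal/mol. Beside these values, the 1-aminoethyl member shows a 58.2 kcal/mol barrier in electronic energy above the complex of the two partners at B3LYP-D3(BJ)/def2-SVP in the gas phase for the 1-aminoethyl member. The dihydroxymethyl member shows a 59.5 kcal/mol barrier in electronic energy above the complex of the two partners at B3LYP-D3(BJ)/def2-SVP in the gas phase for the dihydroxymethyl member.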